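I start at the reactant end, with the molecule as drawn. Here is the step: `C[Si](C)(C)C[C:4]1=[C:9](C#N)[C@H:6]2O[C@@H:5]1[CH:1]=[CH:8]2>>C[Si](C)(C)C[c:4]1[c:9](C#N)[cH:6]o[cH:5]1.[CH:8]#[CH:1]`. As drawn, from left to right, this step is a retro-Diels-Alder loss of an alkyne from a 7-oxanorbornadiene to a furan.

I read the reactant atom by atom. C4 and C9 share a double bond. C4 carries the trimethylsilylmethyl group. C9 carries the cyano group. C9 is bonded to C6, and C4 to C5. C1 and C8 share the other double bond, with C1 on C5 and C8 on C6. C1, C8, C5 and C6 each carry one hydrogen. One oxygen bridges C5 and C6. So the six carbons C4, C9, C6, C8, C1 and C5 make a six-membered ring, and the oxygen splits it into two five-membered rings. C5 and C6 are the two bridgeheads.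

Now the product side. Two bonds break: C6-C8 and C5-C1. C1 and C8 leave as the alkyne `C#C`. The rest is the furan `C[Si](C)(C)C[c:4]1[cH:5]o[cH:6][c:9]1C#N`, a five-membered ring of C5, the oxygen, C6, C9 and C4. The oxygen keeps both its carbons. The two groups stay where they were, on C4 and C9. As drawn, C6-C9 and C4-C5 gain double-bond character in that ring.

I fix my terms here. What follows is electronic energy at B3LYP-D3(BJ)/def2-SVP in the gas phase wherever nothing else is named, with each barrier counted from the minimum at the reactant end of the path. The charges are IAO charges and the bond orders are of Wiberg's kind, in the IAO basis.

I go to the breaking bonds. My eye is on C6-C8 and C5-C1, and on the energy there. At 5% of the stretch of the path in which the bonds change the electronic energy at B3LYP-D3(BJ)/def2-SVP in the gas phase is 7.9 kcal/mol above the minimum at the reactant end of the path, with C6-C8 at 1.64 Å (bond order 0.92), C5-C1 at 1.71 Å (0.88).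

Where does the transition state lie on this stretch? The transition state lies at 54% of the stretch of the path in which the bonds change. And how high does it stand? The climb comes out as a barrier of 40.1 kcal/mol in electronic energy above the minimum at the reactant end of the path at B3LYP-D3(BJ)/def2-SVP in the gas phase. Beside it stands a barrier of 44.0 kcal/mol in electronic energy above the minimum at the reactant end of the path at ωB97M-V/def2-TZVP//B3LYP-D3(BJ)/def2-SVP in the gas phase.

How far have C6-C8 and C5-C1 come at the transition state? The two breaking bonds have made 61% of their change in bond order at the transition state, on average: by that measure (under 40% early, over 60% late) it is late; where it lies on the way, in per cent of the stretch, is another measure. Along the path the bonds change in one stage.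

I return to C6-C8 and C5-C1 once more, with C6 and C5 in view. At 74% of the stretch of the path in which the bonds change the electronic energy at B3LYP-D3(BJ)/def2-SVP in the gas phase is 34.7 kcal/mol above the minimum at the reactant end of the path, with C6-C8 at 2.34 Å (bond order 0.17), C5-C1 at 2.42 Å (0.14). The point at 74% of that stretch is not the path's end: its energy stands 21.4 kcal/mol above the minimum at the product end of the path. The step carries a reaction energy of 13.3 kcal/mol in electronic energy between the minima at the two ends of the path at B3LYP-D3(BJ)/def2-SVP in the gas phase.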